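How high is the barrier here? The answer starts at the drawing. Look at the molecule first: `N#Cc1cc(-c2ccc[c:4]([C:3]3([CH2:7]N)[CH2:5][CH2:1][O:2][CH2:8][CH2:6]3)c2)ccc1N`. The origin of both geometries and energies is OrbMol v2, which is a neural network potential. Start at the end of the chain farthest from the moving part. A benzene ring carries a cyano group and an amino group on neighbouring carbons, and the carbon opposite the amino group is joined by a single bond to a second benzene ring. Two positions along that second ring sits C4, and C4 is bonded to C3. This C3 has four carbon neighbours: C4, C5, C6 and C7. C7 is a methylene carbon ending in an amino group. C3 also belongs to a saturated six-membered ring, which runs C3-C5-C1-O2-C8-C6 and back to C3. The oxygen O2 lies opposite C3, with C1 and C8 on either side of it, and C5 and C6 on either side of C3. All four of those ring carbons are methylene carbons, and the only substituents on the ring stand on C3. Every bond stays in place throughout. The step is a tetrahydropyran ring passing out of its chair. The drawing leaves a few questions. Which group on C3 stands where in the chair? Is that chair the one the ring prefers? What shape waits at the far end of the step? How deep is the pucker at the top of the path? Take the chair first. The chair is the one in which C4 on C3 is axial and C7 on C3 is equatorial. Whether this chair is the lower of the two was not computed. The potential was trained to match ωB97M-V/def2-TZVPD. Now follow the ring along the path. A chair stands at the start and a twist-boat at the end. At the transition state the total pucker of the ring comes to 0.60 Å; it is 0.58 Å in the chair and 0.77 Å in the twist-boat. Now for your number. The zero is the first minimum, in gas-phase electronic energy. The ring crosses a saddle point 9.1 kcal/mol above the start. The path started from one initial conformer. The end lies 5.1 kcal/mol above the start. That leaves 4.0 kcal/mol for the reverse step. The inverted chair lies beyond this step and was not calculated.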